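In `C1CCC(S[C:1]([O:4][CH2:7][CH:6]=[CH2:8])=[S:5])C1`, the carbon C1 bears three heteroatoms: O4, S5 and a further sulfur atom that carries a cyclopentyl group. The cyclopentyl group is a saturated ring of five carbons, joined to that sulfur through one ring carbon. C1 is double-bonded to S5 and single-bonded to O4. O4 carries an allyl group through its methylene carbon C7, which is bonded to the methine carbon C6; C6 is double-bonded to the methylene end C8. The atoms S5, C1, O4, C7, C6 and C8 make up an open chain of six. The drawn product is `C1CCC(S[C:1](=[O:4])[S:5][CH2:8][CH:6]=[CH2:7])C1`. As drawn, from left to right, this step is a [3,3] rearrangement of an O-allylic thiono compound to the S-allylic thiolo compound, drawn as one step. In this product C1 is a carbonyl carbon flanked by two sulfur atoms: S5, which carries the allyl group, and the one bearing the cyclopentyl group. On the product side S5-C8 is a new bond, and O4-C7 is gone. C1-O4 rises to a double bond, while S5-C1 drops to a single bond. Within the allyl group, C7-C6 rises to a double bond and C6-C8 drops to a single bond. The energies are electronic, in the gas phase; the two levels differ in how the energy is computed, not in the structures: the geometries are those of B3LYP-D3(BJ)/def2-SVP; reaction energies are differences between the reactant and the product, each at its lowest located minimum. For this step the calculation gives a reaction energy of -18.1 kcal/mol at B3LYP-D3(BJ)/def2-SVP and of -20.2 kcal/mol at B3LYP-D3(BJ)/def2-TZVP; that is a shift of -2.1 kcal/mol. Within the class, over 367 counted steps, the median shift is -2.3 kcal/mol, with eight of ten between -2.7 kcal/mol and -1.8 kcal/mol; among those counted, this step lies inside that span. As to a further step of the class, take 2.3 kcal/mol off the value at B3LYP-D3(BJ)/def2-SVP, and the result estimates that step's reaction energy at B3LYP-D3(BJ)/def2-TZVP, allowing 0.5 kcal/mol, that span's farthest reach from its median; what the margin covers is the shift's spread among the counted steps, not the error of either level. For this step the rule yields -18.1 kcal/mol less 2.3 kcal/mol, that is -20.4 kcal/mol; at B3LYP-D3(BJ)/def2-TZVP the calculation gives -20.2 kcal/mol, 0.2 kcal/mol away, inside the margin; without the median shift the two values lie 2.1 kcal/mol apart.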